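Which bonds have to be made and broken in `C[C@H:4]1[CH:6]=[C:3](c2c(F)c(F)c(F)c(F)c2F)[O:2]1>>C/[CH:4]=[CH:6]/[C:3](c1c(F)c(F)c(F)c(F)c1F)=[O:2]`? Among the labelled atoms, one bond breaks, O2-C4, and three others change their order. As drawn, from left to right, this step is a four-electron ring opening of a 2H-oxete.

What stands on the left? You have a ring of four atoms, running from O2 to C3, on to C6, on to C4 and back to O2. O2 is the one oxygen in that ring, and it holds two single bonds, one to C3 and one to C4. C3 and C6 share the one double bond of the ring. And what sits on each carbon? C3 carries a pentafluorophenyl group, a benzene ring with a fluorine on each of its five free positions. C6 carries one hydrogen. C4 carries a methyl group and one hydrogen, and it is the one stereocentre of the molecule as drawn.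

Does any group pass from one atom to another? No: each substituent stays on the carbon that holds it, and the chain of O2, C3, C6 and C4 keeps its sequence. Now take the changes one at a time. O2-C4 breaks, and the ring is open. O2-C3 rises to a double bond, a ketone carbonyl, and C3 still bears the fluorinated ring. C3-C6 drops to a single bond. C6-C4 rises to a double bond, drawn trans, with the methyl group on C4 across from C3. C4 is no longer a stereocentre.

Gas phase, electronic energies, barriers from the reactant at its lowest located minimum; the geometries come from B3LYP-D3(BJ)/def2-SVP.

The barrier of this step: 29.0 kcal/mol at M06-2X/def2-TZVP; 26.1 kcal/mol at ωB97M-V/def2-TZVP; the move, -2.9 kcal/mol.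

Over 206 steps of the class, computed alike, that change has a median of -2.7 kcal/mol; its middle eight tenths run from -3.1 kcal/mol to -2.3 kcal/mol: this step lies inside that span.

In eight of ten or more of these steps the class's median, added to the barrier at M06-2X/def2-TZVP, gave the barrier at ωB97M-V/def2-TZVP to within 0.4 kcal/mol: on a next step of the class computed alike allow for that much.

This step's own sum, 26.3 kcal/mol, misses its barrier at ωB97M-V/def2-TZVP by 0.2 kcal/mol: within the allowance.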